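Consider the step `CC/[CH:4]=[N+:2](/C)[O-:8].C[C:1]#[C:9]Br>>CC[C@H:4]1[N:2](C)[O:8][C:1](C)=[C:9]1Br`. In the partner on the left, C4 is the carbon of the carbon-nitrogen double bond, and it bears one hydrogen and an ethyl group. Its neighbour N2 carries the formal positive charge, a methyl group and O8, and O8 carries the formal negative charge. These three atoms make up the nitrone unit, whose two ends are C4 and O8. In the other partner, an alkyne, C1 carries a methyl group and C9 a bromine atom, and a triple bond joins the two. The two ends of the alkyne differ, and so do the two ends of the nitrone unit, so two orientations of the pair can be drawn. The orientation drawn here joins the ethyl-bearing carbon to the bromine-bearing carbon and the oxygen to the methyl-bearing carbon.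

Two bonds form in this step: C4-C9 and O8-C1. C4-N2 drops to a single bond, and C9-C1 drops to a double bond. The product is a ring of five atoms that runs C4, N2, O8, C1, C9 and back to C4. The product holds every atom of both partners: no hydrogen moves, and no bond to bromine changes as drawn. The formal charges on N2 and O8 are gone, and the nitrogen now has three single bonds, to C4, to O8 and to its methyl group. C4 now bears four different substituents, and the product is drawn as one stereoisomer. At the saddle point, the reacting atoms form a ring of five atoms.

How high is the barrier to that saddle point?

No structure was relaxed in a solvent: each number there rests on single points at the gas-phase geometries and is set against the gas phase; energies are electronic, at B3LYP-D3(BJ)/def2-SVP, the barrier counted from the complex of the two partners; 0.5 kcal/mol or less counts as about the same. The calculation gives the step a barrier of 16.2 kcal/mol in the gas phase. For acetonitrile, the conductor-like model raises the barrier by 1.3 kcal/mol; SMD raises it by 0.6 kcal/mol. For toluene, the conductor-like model raises the barrier by 0.7 kcal/mol; SMD raises it by 0.2 kcal/mol: the second counts as about the same as in the gas phase. In the conductor-like model the barrier comes out 0.6 kcal/mol higher in acetonitrile than in toluene. Charges are IAO charges. The labelled atoms are C4, N2 and O8 of the nitrone unit and C1 and C9 of the alkyne: C4-C9 and O8-C1 form between them, C4-N2 drops to a single bond and C9-C1 drops to a double bond. At the transition state the labelled atoms bear 0.22 e less charge, signs aside, than at the reactant end of the path. In every 100 steps computed alike whose labelled atoms bear over 0.10 e less charge, signs aside, at the transition state, acetonitrile in the conductor-like model lowers the barrier in 31, raises it in 34 and leaves it about the same in 35: this step belongs to the 34 with the higher barrier; in SMD acetonitrile raises this step's barrier.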